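Start with the drawing of `[CH2:5]=[CH:4][C@H:6]([O:1][C:8](=[NH:2])C(Cl)(Cl)Cl)C(C)(C)C`. C6 carries a tert-butyl group and one hydrogen, and it is bonded to O1. Beside it stands C4, joined by a double bond to the terminal methylene carbon C5. Across O1 lies C8, which bears a trichloromethyl group and a double bond to N2, and N2 carries one hydrogen. To reach `CC(C)(C)/[CH:6]=[CH:4]\[CH2:5][NH:2][C:8](=[O:1])C(Cl)(Cl)Cl`, N2-C5 forms and O1-C6 breaks; C8-O1 rises to a double bond, N2-C8 drops to a single bond, C6-C4 rises to a double bond and C4-C5 drops to a single bond. The reacting atoms form a ring of six atoms at the transition state, in a chair. In the product the tert-butyl group stands cis to the chain.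

The step drawn here, read from left to right, is a [3,3]-sigmatropic rearrangement of an allylic imidate to an amide (the Overman type).

The forecaster reasoned that the carbon-oxygen double bond and carbon-nitrogen single bond of the amide should outweigh the carbon-nitrogen double bond and carbon-oxygen single bond of the imidate. It expected the cis tert-butyl group to trim that gain. The trichloromethyl group was thought to polarize the imidate and to ease the barrier. The forecaster argued that reaching the cis alkene would force the tert-butyl group into an awkward place in the chair, and that this would add to the barrier.

Energies are given in electronic energy at ωB97M-V/def2-TZVP//B3LYP-D3(BJ)/def2-SVP in the gas phase, unless something else is named, and a barrier is counted from the reactant at its lowest located minimum.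

For the climb to the saddle point, the calculation has a barrier in electronic energy above the reactant at its lowest located minimum at ωB97M-V/def2-TZVP//B3LYP-D3(BJ)/def2-SVP in the gas phase that comes to 43.2 kcal/mol. The blind forecast of 30.0 kcal/mol for the barrier in electronic energy above the reactant at its lowest located minimum at ωB97M-V/def2-TZVP//B3LYP-D3(BJ)/def2-SVP in the gas phase was 13.2 kcal/mol too low.

Now the other kinds of energy, one at a time. Next in line stands a barrier in electronic energy with zero-point energy above the reactant at its lowest located minimum at ωB97M-V/def2-TZVP//B3LYP-D3(BJ)/def2-SVP in the gas phase that comes to 42.1 kcal/mol. Enthalpy comes after that: going from electronic energy to enthalpy at B3LYP-D3(BJ)/def2-SVP in the gas phase lowers the barrier, counted from the reactant at its lowest located minimum, by 1.5 kcal/mol.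

The free energy of activation is the free-energy difference between the transition state and the starting material, the quantity a chemist would connect to the rate of a step.

With the harmonic treatment, the computed figure is a barrier in free energy (harmonic, 1 atm) above the reactant at its lowest located minimum at ωB97M-V/def2-TZVP//B3LYP-D3(BJ)/def2-SVP in the gas phase that comes to 44.0 kcal/mol. The molar standard state gives a barrier in free energy (harmonic, 1 M) above the reactant at its lowest located minimum at ωB97M-V/def2-TZVP//B3LYP-D3(BJ)/def2-SVP in the gas phase that comes to 44.0 kcal/mol. The low modes can be handled another way, and the calculation then reports a barrier in free energy (low modes after Grimme, 1 atm) above the reactant at its lowest located minimum at ωB97M-V/def2-TZVP//B3LYP-D3(BJ)/def2-SVP in the gas phase that comes to 43.1 kcal/mol. That treatment at the molar standard state comes to a barrier in free energy (low modes after Grimme, 1 M) above the reactant at its lowest located minimum at ωB97M-V/def2-TZVP//B3LYP-D3(BJ)/def2-SVP in the gas phase that comes to 43.1 kcal/mol.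

Where does the count start? The path begins at a minimum of its own, and from that starting point the optimised structures yield a barrier in electronic energy above the minimum at the reactant end of the path at ωB97M-V/def2-TZVP//B3LYP-D3(BJ)/def2-SVP in the gas phase that comes to 43.2 kcal/mol.

For the trade of imidate for amide, the calculation returns a -10.9 kcal/mol reaction energy in electronic energy between the separate, relaxed molecules of the two sides at ωB97M-V/def2-TZVP//B3LYP-D3(BJ)/def2-SVP in the gas phase. The blind forecast of -15.0 kcal/mol for the reaction energy in electronic energy between the separate, relaxed molecules of the two sides at ωB97M-V/def2-TZVP//B3LYP-D3(BJ)/def2-SVP in the gas phase was 4.1 kcal/mol too low.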